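How close can a forecast get to this transition state from the drawn structures alone?

That is a fair question, so let us take it slowly. The forecaster could see the two structures and the bonds that change; it could see no number of the calculation. Here is the step as drawn: `C1CC1[N+:3](=[CH2:2])[O-:9].C[C:5]#[C:8]C1OCCO1>>C[C:5]1=[C:8](C2OCCO2)[CH2:2][N:3](C2CC2)[O:9]1`. The step drawn here, read from left to right, is a 1,3-dipolar cycloaddition of a nitrone to an alkyne. Partner A is `[CH2:2]=[N+:3]([O-:9])C1CC1`, which bears C2, N3 and O9, and partner B is `C[C:5]#[C:8]C1OCCO1`, which bears C5 and C8.

Keep those structures in front of you. Look at partner A first. C2 is a methylene carbon with a double bond to N3. N3 carries a cyclopropyl ring and a positive formal charge, and O9 sits on N3 with a negative formal charge. In partner B a triple bond joins C5 and C8. C5 carries a methyl group, and C8 carries a dioxolane ring.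

Now read across the arrow. C2-C8 forms and O9-C5 forms, and these two new bonds close a ring of five atoms in the product. C2-N3 drops to a single bond. C8-C5 is drawn as a double bond in the product, and the formal charges are gone.

Take the barrier. The forecaster reasoned that this alkyne had no activating conjugating group. It judged the methyl group a weak donor and the carbon bearing the dioxolane ring only mildly withdrawing. It reasoned that neither partner was strongly polarized. It expected a barrier typical of an unactivated nitrone and alkyne.

Then the lengths. The forecaster mistook C2 for the nucleophilic end with the larger orbital coefficient; in a nitrone that end, with the larger HOMO coefficient, is the oxygen, O9. From that mistaken premise it reasoned that electron flow from C2 to C8 should be favoured by the ring on C8 and the methyl group on C5, which is probably wrong too, as those groups should make C5 the more electrophilic alkyne carbon. It expected C2-C8 to run ahead and O9-C5 to lag at the transition state.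

Then the look of that transition state. The forecaster thought the reaction should be fairly exothermic, with two new bonds in place of two pi bonds and the dipole neutralized. It expected a central transition state from that energy release set beside the barrier.

Now the calculation, one item at a time. Begin with the separate partners and the saddle point itself. Before the partners meet, the gap from the HOMO of partner A to the LUMO of partner B at B3LYP-D3(BJ)/def2-SVP, 6.9 eV, is larger than the gap from the HOMO of partner B to the LUMO of partner A at B3LYP-D3(BJ)/def2-SVP, 6.2 eV. The saddle point between them has a single imaginary frequency of 362i cm-1, and along the path the bonds change in one stage.

Two distances come next, and each is worth reading against the finished bond in the product. For the carbon-carbon bond, the optimised structures have C2-C8 measuring 1.51 Å at the product end of the path and C2-C8 measuring 2.19 Å at the transition state. The forecast of 2.15 Å for C2-C8 was 0.04 Å too short, which counts as a hit. For the carbon-oxygen bond, the optimised structures have O9-C5 measuring 1.37 Å at the product end of the path and O9-C5 measuring 2.15 Å at the transition state. The forecast of 2.35 Å for O9-C5 was 0.20 Å too long.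

The motion across the saddle point involves the same two bonds. Of the stretching of the two forming bonds in the imaginary mode, C2-C8 makes up 62%, and of the stretching of the two forming bonds in the imaginary mode, O9-C5 makes up 38%.

Now the energies, which so far have stayed out of the story. Here the level is ωB97M-V/def2-TZVP//B3LYP-D3(BJ)/def2-SVP in the gas phase, energies are told in electronic energy and a barrier is measured from the complex of the two partners, save where something else is named. Across the whole path the calculation arrives at a -45.9 kcal/mol reaction energy at ωB97M-V/def2-TZVP//B3LYP-D3(BJ)/def2-SVP in the gas phase, in electronic energy, between the minima at the two ends of the path. The climb to the saddle point comes out as a barrier of 17.9 kcal/mol at ωB97M-V/def2-TZVP//B3LYP-D3(BJ)/def2-SVP in the gas phase, in electronic energy, above the complex of the two partners. The blind forecast of 17.0 kcal/mol for the barrier in electronic energy above the complex of the two partners at ωB97M-V/def2-TZVP//B3LYP-D3(BJ)/def2-SVP in the gas phase was 0.9 kcal/mol too low, which counts as a hit.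

One question remains: how far the bonds have travelled by the saddle point. The bond orders are of Wiberg's kind, in the IAO basis and the charges are IAO charges, at B3LYP-D3(BJ)/def2-SVP. The bond order of C2-C8 at the transition state, 0.33, and that of O9-C5, 0.29, are about the same. The bonds already present in the partners stand at a bond order of 1.40 for C2-N3 at the transition state, a bond order of 2.42 for C8-C5 and a bond order of 1.22 for N3-O9. Counted as progress, C2-C8 has covered 33% of the way to its product bond order, and O9-C5 has covered 27% of the way to its product bond order. On average the two forming bonds stand at 30% of their change in bond order. The blind forecast that the transition state would be central does not hold: this is an early transition state.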